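`C/[N:4]=[N+:8](\C)[N-:1]C(=O)C(F)(F)F.COC[CH:7]=[CH2:5]>>COC[C@@H:7]1[N:1](C(=O)C(F)(F)F)[N:8](C)[N:4](C)[CH2:5]1`

`CC(=O)[N-:1]/[N+:8](C)=[N:4]/C.COC[CH:7]=[CH2:5]>>COC[C@@H:7]1[N:1](C(C)=O)[N:8](C)[N:4](C)[CH2:5]1`

The pair shown is made of two reactions of a single class: each time, from left to right as drawn, a 1,3-dipolar cycloaddition of an azimine to an alkene.

The trifluoroacetyl member carries a trifluoroacetyl group on N1 where the acetyl member carries an acetyl group, and this is the single change between the two drawings: three fluorine atoms in the one stand in the place of three hydrogen atoms in the other. On the left-hand side of each reaction stand two separate molecules. One is the azimine, an open chain of three nitrogen atoms in the sequence N4, N8, N1, with N4 and N8 joined by a double bond, a formal positive charge on N8 and a formal negative charge on N1. The other is the alkene, with a double bond between C5 and C7; C5 is the methylene end, and C7 bears the methoxymethyl group. On the right-hand side of each reaction stands one molecule, a neutral ring of five atoms: N1, N8, N4, C5 and C7. N4-C5 and N1-C7 are the new bonds of this ring. N4-N8 drops to a single bond. C5-C7 drops to a single bond. The formal charges on N8 and N1 are gone. The changed group sits on N1 on both sides of each reaction, with its carbonyl carbon bonded directly to N1, an atom that carries a new bond on the right-hand side. The three fluorine atoms of the one member and the three hydrogen atoms of the other sit further off, on the carbon next to that carbonyl carbon.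

The four numbers rest on the structures optimised in the gas phase; a reaction energy is, for both members, the difference between the separate, relaxed molecules of the two sides, left-hand side subtracted from right-hand side; the level B3LYP-D3(BJ)/def2-SVP and electronic energy are common to the four reaction energies; a difference of 1.0 kcal/mol or less is too close to call; above that, the lower reaction energy is the more negative or less positive one.

In the gas phase the trifluoroacetyl member shows a reaction energy of -51.5 kcal/mol, the acetyl member one of -52.1 kcal/mol: a difference of 0.6 kcal/mol, too close to call.

The trifluoroacetyl member has a reaction energy of -43.7 kcal/mol in a conductor-like polarizable continuum model of acetonitrile, the acetyl member one of -46.4 kcal/mol; the difference comes to 2.7 kcal/mol, and the lower value belongs to the acetyl member.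

On paper, the acetyl member's reaction forwards and the trifluoroacetyl member's backwards add up to an exchange, whose energy is the acetyl member's reaction energy less the trifluoroacetyl member's.

As the medium changes, the trifluoroacetyl member's reaction energy shifts by +7.8 kcal/mol, the acetyl member's by +5.7 kcal/mol; that takes the difference from -0.6 kcal/mol to -2.7 kcal/mol: a change of 2.1 kcal/mol.

For 289 counted pairs from 214 reactions of the class, by size, reaction energies shift by 6.1 kcal/mol in the median and differences change by 1.0 kcal/mol; eight in ten differences change by no more than 1.7 kcal/mol; a lower member is named in the gas phase in 224 pairs; in the conductor-like model of acetonitrile that member stays lower in 193, gives way in 1, and the call is too close in 30; this pair is one of the pairs counted for the class.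

On a further pair from this class, no correction is applied: the difference in the gas phase is taken over in the conductor-like model of acetonitrile, and eight times out of ten that misses by 1.7 kcal/mol or less; of the 224 ranked pairs the ranking survives in 193; single reaction energies are shifted at least twice as much, 6.1 kcal/mol against 1.0 kcal/mol in the median; agreement between the two settings is counted; the accuracy of the continuum model is a separate matter.

For this pair the rule is off by 2.1 kcal/mol, a miss outside the 1.7 kcal/mol that covers eight pairs in ten; in the gas phase no lower member can be named, while in the conductor-like model of acetonitrile the acetyl member lies lower.

How often such an estimate holds was counted on some computed cases of the class; for further cases it may hold less often.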